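`C/C(Br)=[C:9]1/[CH2:7][C:3](=O)[O:2]1`

Among the atoms C9, C7, C3 and O2, which bonds have to be made and which broken in `C/C(Br)=[C:9]1/[CH2:7][C:3](=O)[O:2]1>>CC(Br)=[C:9]=[CH2:7].O=[C:3]=[O:2]`?

The step drawn here, read from left to right, is a loss of carbon dioxide from a 4-alkylidene beta-lactone to an allene.

What stands on the left? The reactant holds a four-membered ring of three carbons and one oxygen. Its members, in order, are C9, C7, C3 and O2, and O2 closes the ring back to C9.

What stands on the right? There are two separate molecules. One is the allene, a chain of three carbons joined by two double bonds, with C9 at its centre and C7 as its methylene end. The other is carbon dioxide, with C3 at its centre and O2 as one of its oxygens.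

Which bonds are gone? C7-C3 breaks and O2-C9 breaks, which opens the ring and parts the molecule in two.

Which bonds are new? Each bonded pair on the right is already bonded on the left. C7-C9, single in the ring, rises to a double bond. C3-O2, also single in the ring, rises to a double bond.

What sits at these atoms? C7 carries two hydrogens, and C3 carries the carbonyl oxygen. The carbon double-bonded to C9 bears the bromine and a methyl group.

The geometries, the harmonic frequencies and the energies all come from one level, B3LYP-D3(BJ)/def2-SVP in the gas phase; the class is one in which one molecule becomes two; each reaction energy is the difference between the separate, relaxed molecules of the two sides: what the product side has, less what the reactant side has. This step's reaction energy: 0.9 kcal/mol in electronic energy, -2.2 kcal/mol with zero-point energy; the correction is -3.1 kcal/mol. Every vibration keeps some energy even at absolute zero, its zero-point energy; where one molecule splits, some of its vibrations turn into translation and rotation of the two parts, which takes from the product side's zero-point energy. Over 8,144 computed steps of every class in which one molecule becomes two (up to 24 non-hydrogen atoms), -3.8 kcal/mol is the median correction, and from -5.0 kcal/mol to -2.4 kcal/mol lie four in five; a step of an unknown class can go by this: take 3.8 kcal/mol off its electronic reaction energy, give or take 1.4 kcal/mol. Counting this class alone, 60 steps give a median correction of -3.1 kcal/mol, four in five between -3.3 kcal/mol and -2.9 kcal/mol; the step told here stands inside that range. The reaction energy with zero-point energy of a further step of this class is estimated by its electronic reaction energy less 3.1 kcal/mol, the margin being 0.2 kcal/mol, as far as that range reaches from the median; both margins are on the correction between the two kinds of energy, neither on the level's own error. Worked on this step, the rule by the count of molecules gives -2.9 kcal/mol; computed: -2.2 kcal/mol; 0.7 kcal/mol apart, inside the count's margin of 1.4 kcal/mol. With the class's median, 0.9 kcal/mol less 3.1 kcal/mol, the estimate for this step, -2.2 kcal/mol, meets the computed value to the tenth; on this step the class's rule is the closer of the two.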